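On seeing the two structures, the forecaster thought of a group transfer of the ene type, with everything happening in one ring of reacting atoms. The drawn reaction is `C[C:1](C)=[CH:4][NH2:7].O[CH:2]=[CH2:6]>>[H]/[N:7]=[CH:4]\[C:1](C)(C)[CH:2](O)[CH3:6]`. To fix the names, partner A is `C[C:1](C)=[CH:4][NH2:7]`, which bears C1, C4, N7 and H7, and partner B is `[CH2:6]=[CH:2]O`, which bears C2 and C6. Read off the drawing, the job is plain enough. The C1-C2 bond forms, the N7-H7 bond breaks, and the C6-H7 bond forms. Partner A ends up as an imine, and C2 ends up as a saturated carbon that still carries its hydroxyl group. The six reacting atoms make up the ring at the transition state.

The forecaster reasoned that the two methyl groups on C1 would make the approach harder and would push the barrier up. It thought that neither molecule would pull electrons from the other with any force, so that no matching of the two would bring the barrier down. The forecaster argued that the bond from nitrogen to hydrogen should be somewhat easier to break than an allylic bond from carbon to hydrogen. It reasoned that going from enamine to imine would help as well. From all this the forecaster expected a barrier of the kind usual for neutral transfers of this type between poorly matched molecules. On geometry, the forecaster pictured a long forming bond between the carbons and a stretched bond from nitrogen to hydrogen, with the hydrogen expected to sit between N7 and C6. The forecaster judged that the making of a quaternary carbon and the weakening of the bond to hydrogen would put the transition state in the middle of the path.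

Now to what the calculation has for the geometry. The carbon-carbon bond comes up for inspection at the saddle point, where the optimised structure has a C1-C2 distance of 2.42 Å at the transition state, against a C1-C2 distance of 1.57 Å at the product end of the path. The blind forecast of 2.20 Å for C1-C2 at the transition state is 0.22 Å shorter than the calculated value. The hydrogen in flight is the next thing to look at. It starts with an N7-H7 distance of 1.01 Å at the reactant end of the path, and the saddle point shows an N7-H7 distance of 1.37 Å at the transition state and a C6-H7 distance of 1.34 Å. For the bond that lets the hydrogen go, the forecast of 1.25 Å for N7-H7 is 0.12 Å shorter than the calculated value and counts as a hit.

Lengths tell only part of how far each bond has come, and bond orders tell the rest. A word on definitions: charges are IAO charges and bond orders are Wiberg bond orders in the IAO basis, at B3LYP-D3(BJ)/def2-SVP. For the hydrogen's new bond, C6-H7 stands at 52% of its change in bond order at the transition state, and for its old one, N7-H7 stands at 56% of its change in bond order. For the bond between the two molecules, C1-C2 stands at 30% of its change in bond order. Between the two bonds being made, at the transition state, C6-H7 is further along than C1-C2. Across the set, the three forming and breaking bonds have made 46% of their change in bond order on average at the transition state. As to where the saddle point lies on the path, the blind forecast that the transition state would be central holds: the saddle point is central.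

What remains is the cost. For the energies, what follows is electronic energy at ωB97M-V/def2-TZVP on geometries from B3LYP-D3(BJ)/def2-SVP in the gas phase wherever nothing else is named, with each barrier counted from the complex of the two partners. A look at what it takes to bend each molecule into its shape at the saddle point comes before the barrier itself: the electronic distortion energy of partner B at B3LYP-D3(BJ)/def2-SVP in the gas phase, 13.4 kcal/mol, is smaller than that of partner A, 45.3 kcal/mol. Set against these costs is an electronic interaction energy of -31.5 kcal/mol between the two distorted partners at the transition state at B3LYP-D3(BJ)/def2-SVP in the gas phase. The reaction as a whole comes out with a reaction energy of -16.8 kcal/mol in electronic energy between the minima at the two ends of the path at ωB97M-V/def2-TZVP//B3LYP-D3(BJ)/def2-SVP in the gas phase. The climb to the saddle point is a barrier in electronic energy above the complex of the two partners at ωB97M-V/def2-TZVP//B3LYP-D3(BJ)/def2-SVP in the gas phase that comes to 42.4 kcal/mol. On that height, the blind forecast of 30.0 kcal/mol for the barrier in electronic energy above the complex of the two partners at ωB97M-V/def2-TZVP//B3LYP-D3(BJ)/def2-SVP in the gas phase lies 12.4 kcal/mol under the calculated value.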